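The atom labels carry the whole job of bond making and bond breaking here: `N#CC[N:9]=[N+:5]=[N-:4].C[C:2](C=O)=[CH2:6]>>C[C@:2]1(C=O)[N:4]=[N:5][N:9](CC#N)[CH2:6]1`. The step drawn here, read from left to right, is a 1,3-dipolar cycloaddition of an azide to an alkene. Two bonds form, N9-C6 and N4-C2, and both are new carbon-nitrogen bonds. N9-N5 drops to a single bond, and C6-C2 drops to a single bond. As drawn, N5-N4 is a double bond on the left of the arrow and a double bond on the right. Nothing leaves and nothing is added: every atom of both molecules ends up in the product.

Start with the azide, `N#CC[N:9]=[N+:5]=[N-:4]`. Its three nitrogens run in a chain. N9 carries the substituent, N5 is the middle atom with the formal plus charge, and N4 is the end atom with the formal minus charge. The substituent on N9 is a cyanomethyl group, a methylene carbon bearing a cyano group. The cyano group therefore sits one carbon away from N9, and the drawing leaves it unchanged.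

The alkene, `C[C:2](C=O)=[CH2:6]`, has two different ends. C6 is a bare methylene end with two hydrogens. C2 carries a methyl group and an aldehyde group and has no hydrogen of its own, so the aldehyde carbon is bonded straight to a reacting atom. The aldehyde group comes through the drawing unchanged as well.

The product, `C[C@:2]1(C=O)[N:4]=[N:5][N:9](CC#N)[CH2:6]1`, is a five-membered ring of C2, N4, N5, N9 and C6. The substituted nitrogen N9 is now bonded to the methylene end C6, and the end nitrogen N4 is bonded to C2, the carbon with the methyl and aldehyde groups. The formal charges of the azide are gone. C2 now bears four different groups and is drawn with one configuration. C6 stands between C2 and N9 as a ring methylene, and N9 still holds its cyanomethyl group. Between the two ends of the path lies a saddle point, where the reacting atoms form a ring of five atoms and the aldehyde's carbonyl group is s-cis to the reacting C6-C2 double bond.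

Energies are electronic, at B3LYP-D3(BJ)/def2-SVP in the gas phase, counted from the complex of the two partners; how far a bond has come means the share made of its change in Wiberg bond order between the path's two ends. The step has a barrier of 15.7 kcal/mol and a reaction energy of -23.1 kcal/mol. At the saddle point N9-C6 measures 2.08 Å (bond order 0.37) and N4-C2 measures 2.30 Å (bond order 0.27). The 434 steps of its class, computed alike, have a median of 35% for how far the two forming bonds have come at the saddle point, and eight of ten lie between 26% and 39%; here it is 33% on the mean: this step lies inside that span. These steps split at their median reaction energy, -21.0 kcal/mol: the more downhill half has its saddle points at a median of 34%, the other half at 37%: in this class the bonds have come less far at the saddle points of the more downhill steps; this step is of the more downhill half. Three classes computed alike, in the order of their median reaction energies, each with that median and with the median of how far the bonds have come at its saddle points: 223 steps of the kind a 1,3-dipolar cycloaddition of a nitrone to an alkyne: -43.3 kcal/mol, 31%; this step's own class, 434 steps: -21.0 kcal/mol, 35%; 382 steps of the kind an azide-tetrazole ring closure: +0.9 kcal/mol, 36%. Within 9 points of the median of this step's class: there lie eight of ten or more of its steps, and so much a next step of the class has to allow for; less far the more downhill that next step is. At the more reliable ωB97M-V/def2-TZVP the median reaction energy for the azide-tetrazole ring closure would be about -5 kcal/mol in place of +0.9 kcal/mol, so over half of the steps counted for it are downhill, not uphill.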